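The bonds to be made and broken are read from the reaction `COC[C:7]1=[CH:1][C@H:9]([B:6](C)C)[CH:2]=[CH:5]1>>COC[C:7]1=[CH:5][C@@H:2]([B:6](C)C)[CH:9]=[CH:1]1`: B6-C2 forms and B6-C9 breaks. The step drawn here, read from left to right, is a [1,5]-sigmatropic shift of a boryl group around a cyclopentadiene ring. The two sides of this step are mirror images of one molecule, which a drawing without stereo marks does not show: the step is degenerate. The reactant has a five-membered carbon ring with two double bonds, C7-C1 and C2-C5, and one saturated ring carbon, C9; the ring bonds C9-C1 and C5-C7 are drawn single. C9 bears one hydrogen and the boron atom B6, which carries two methyl groups. C2, the ring neighbour of C9, is a doubly bonded carbon with one hydrogen, and it is the atom that receives B6. C7 bears a methoxymethyl group and no hydrogen, while C1 and C5 each bear one hydrogen. In the product, C2 is the saturated ring carbon, bearing B6 and one hydrogen, and C9 is a doubly bonded carbon with one hydrogen. C9-C1 and C5-C7 rise to double bonds, while C7-C1 and C2-C5 drop to single bonds. Counted from the reactant at its lowest located minimum: electronic energies, gas phase, geometries from B3LYP-D3(BJ)/def2-SVP throughout. This step's barrier reads 4.6 kcal/mol at B3LYP-D3(BJ)/def2-SVP and 5.9 kcal/mol at B3LYP-D3(BJ)/def2-TZVP, a move by +1.3 kcal/mol. The moves of 92 steps computed alike in its class have the median +0.8 kcal/mol; between +0.3 kcal/mol and +1.5 kcal/mol fall eight of ten moves: this step lies inside that span. What to allow for on a next step of this class computed alike: 0.7 kcal/mol around the barrier at B3LYP-D3(BJ)/def2-SVP with the class's median added, as in eight of ten or more of these steps. This step's own barriers, 4.6 kcal/mol at B3LYP-D3(BJ)/def2-SVP and 5.9 kcal/mol at B3LYP-D3(BJ)/def2-TZVP, differ by 1.3 kcal/mol; once the median is added the distance is 0.5 kcal/mol (the sum: 5.4 kcal/mol): within the allowance. None of the 92 steps counted is this step.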